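The bonds to be made and broken are read from `C=C[C:7](=O)[CH2:8][CH:6](N)[CH:3](C)C>>N[CH:6]=[CH2:8].C=C[C:7](=O)[CH:3](C)C`: C3-C7 forms, C6-C3 breaks and C8-C7 breaks. Its class: steps of two public data sets, computed anew, in which bonds between the same elements form, break and change their order in the same pattern.

The reactant is a neutral open-chain ketone. Its carbonyl carbon C7 bears the oxygen, a vinyl group and the methylene carbon C8. C8 carries two hydrogens and is bonded to C6. C6 carries one hydrogen and an amino group, and it is bonded to C3. C3 is the methine carbon of an isopropyl group: it bears one hydrogen and two methyl groups. The four labelled carbons thus lie in one unbranched run, C7, C8, C6, C3, and C3 and C7 stand at its two ends, with no bond between them in the reactant. C6-C3 and C8-C7 are both carbon-carbon single bonds as drawn, and so is the bond between C6 and C8 in the reactant.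

At the saddle point the reacting atoms C3, C6, C7 and C8 form a ring of four atoms. The step takes one molecule to two, and every hydrogen remains on the atom that bears it in the reactant. C6-C8 rises to a double bond, and the first product is vinylamine, with the amino group on C6. The second product is a ketone with the new bond C3-C7: its carbonyl carbon C7 now bears the isopropyl group beside the vinyl group.

Both barriers are electronic energies in the gas phase, counted from the minimum at the reactant end of the path, on geometries from B3LYP-D3(BJ)/def2-SVP. At M06-2X/def2-TZVP this step's barrier is 80.4 kcal/mol, at ωB97M-V/def2-TZVP 81.2 kcal/mol: a move by +0.8 kcal/mol. Its class, 413 steps computed alike, has a median of +0.6 kcal/mol for that change, with eight of ten from -0.9 kcal/mol to +1.7 kcal/mol: this step lies inside that span. Add the class's median to a barrier at M06-2X/def2-TZVP: in eight of ten or more of these steps the sum lay within 1.5 kcal/mol of the barrier at ωB97M-V/def2-TZVP; on a next step of the class allow for as much. On this step itself 80.4 kcal/mol with the median added gives 81.0 kcal/mol, 0.2 kcal/mol from the 81.2 kcal/mol at ωB97M-V/def2-TZVP: within that allowance; without the median added the miss is 0.8 kcal/mol; this step is one of the 413 steps counted.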